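Begin with the groups on the reactant, `C[CH2:3]/[CH:2]=[N:8]\[CH2:7]N`. C3 is a methylene carbon that carries a methyl group. It is bonded to C2, and C2 carries one hydrogen and stands in a double bond to N8. N8 is bonded to C7. What sits on C7? An amino group and two hydrogens, one of them named H7.

Now the step as drawn: `C[CH2:3]/[CH:2]=[N:8]\[CH2:7]N>>N[CH:7]=[N+:8]=[CH-:2].C[CH3:3]`. What do you see on the right-hand side? Two molecules. One is `C[CH3:3]`, where C3 keeps its methyl group and has taken H7. The other is `[CH-:2]=[N+:8]=[CH:7]N`, with the amino group still on C7, N8 between C7 and C2, a formal positive charge on N8 and a formal negative charge on C2. H7 stands on C7 on the left and on C3 on the right, so C3 gives up C2 and takes a hydrogen in its place. So count the changes. C3-H7 forms. C3-C2 breaks. C7-H7 breaks. And C7-N8 rises to a double bond.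

Two conventions come in here. Energies are given in electronic energy at B3LYP-D3(BJ)/def2-SVP in the gas phase, unless something else is named, and a barrier is counted from the minimum at the reactant end of the path. The bond orders are of Wiberg's kind, in the IAO basis and the charges are IAO charges.

Now walk along the path. Put your eye on C3-C2, C7-H7 and the gap between C3 and H7: at 25% of the stretch of the path in which the bonds change the electronic energy at B3LYP-D3(BJ)/def2-SVP in the gas phase is 56.2 kcal/mol above the minimum at the reactant end of the path, with C3-H7 at 1.93 Å (bond order 0.04), C3-C2 at 2.17 Å (0.77), C7-H7 at 1.08 Å (0.90). Where does the transition state lie? The transition state comes at 69% of the stretch of the path in which the bonds change. What do the same three atom pairs show there? At 69% of the stretch of the path in which the bonds change the electronic energy at B3LYP-D3(BJ)/def2-SVP in the gas phase is 85.6 kcal/mol above the minimum at the reactant end of the path, with C3-H7 at 1.44 Å (bond order 0.45), C3-C2 at 2.51 Å (0.33), C7-H7 at 1.32 Å (0.50). How high is that climb? The calculation gives an 85.6 kcal/mol barrier in electronic energy above the minimum at the reactant end of the path at B3LYP-D3(BJ)/def2-SVP in the gas phase. Beside it stands a 93.7 kcal/mol barrier in electronic energy above the minimum at the reactant end of the path at ωB97M-V/def2-TZVP//B3LYP-D3(BJ)/def2-SVP in the gas phase.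

How far have the bond changes come at that point? Judged by how far the bond changes have come, the transition state is central. At the transition state, C3-C2 is further along than C7-H7. The path has a single stage.

Then go on along the path and look at C3-H7, C3-C2 and C7-H7 once more: at 99% of the stretch of the path in which the bonds change the electronic energy at B3LYP-D3(BJ)/def2-SVP in the gas phase is 64.0 kcal/mol above the minimum at the reactant end of the path, with C3-H7 at 1.11 Å (bond order 0.90), C3-C2 at 2.68 Å (0.04), C7-H7 at 1.79 Å (0.07). The point at 99% of that stretch is not the path's end: its energy stands 22.7 kcal/mol above the minimum at the product end of the path. In the calculation the reaction carries a 41.3 kcal/mol reaction energy in electronic energy between the minima at the two ends of the path at B3LYP-D3(BJ)/def2-SVP in the gas phase.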